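Which bonds change in the step `C[Se@:1](=[O:9])[CH2:2][CH2:6]c1ccccn1>>C[Se:1][OH:9].c1ccc([CH:6]=[CH2:2])nc1`, and what barrier belongs to it?

The reactant `C[Se@:1](=[O:9])[CH2:2][CH2:6]c1ccccn1` carries three groups on the selenium atom Se1: a methyl group, the oxygen O9 on a double bond, and the methylene carbon C2 of a two-carbon chain. The next carbon of that chain, C6, is also a methylene carbon. H6 is one of its two hydrogens, and it bears a six-membered pyridine ring through the ring carbon next to the ring nitrogen. Se1 is drawn as a stereocentre.

The step drawn here, read from left to right, is a selenoxide syn elimination.

One molecule gives two, `C[Se:1][OH:9]` and `c1ccc([CH:6]=[CH2:2])nc1`. Five bonds between the named atoms change in this one step. H6-C6 breaks and H6-O9 forms, which passes H6 from carbon to oxygen. C2-Se1 breaks, and this parts the chain from selenium. C6-C2 rises to a double bond, and Se1-O9 drops to a single bond. The reacting atoms form a ring of five atoms at the saddle point: Se1, O9, H6, C6 and C2. The methyl group stays on selenium, and the ring nitrogen takes part in none of the bonds that change. New in the products are the oxygen-hydrogen bond and the carbon-carbon double bond: selenium now bears only the methyl group and O9, C2 is a methylene end, and C6 bears one hydrogen and the pyridine ring. Neither product has a stereocentre as drawn.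

Barriers from the reactant at its lowest located minimum, in electronic energy, in the gas phase, on geometries optimised at B3LYP-D3(BJ)/def2-SVP. The barrier of this step: 20.4 kcal/mol at M06-2X/def2-TZVP; 21.7 kcal/mol at ωB97M-V/def2-TZVP; the move, +1.3 kcal/mol. Its class, 64 steps computed alike, has a median of +0.8 kcal/mol for that change, with eight of ten from +0.4 kcal/mol to +1.1 kcal/mol: this step lies over the upper end of that span. Add the class's median to a barrier at M06-2X/def2-TZVP: in eight of ten or more of these steps the sum lay within 0.4 kcal/mol of the barrier at ωB97M-V/def2-TZVP; on a next step of the class allow for as much. For this step the sum did not come within the allowance: 21.2 kcal/mol, 0.5 kcal/mol from its barrier at ωB97M-V/def2-TZVP; taken as it is, the barrier at M06-2X/def2-TZVP misses that at ωB97M-V/def2-TZVP by 1.3 kcal/mol; this step is one of the 64 steps counted.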